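What can be read off before anything is computed? In `C[CH:4]=[C:3]=O` the carbon C4 bears a methyl group and a hydrogen, and it is doubly bonded to C3, the carbon that carries the ketene oxygen. In `CCC(C)=[C:9]=[O:1]` the central carbon C9 is doubly bonded to O1 and to a carbon that bears an ethyl and a methyl group. The product `CC/C(C)=[C:9]1/[O:1][C:3](=O)[C@H:4]1C` holds a four-membered ring. The atoms C9, C4, C3 and O1 make up that ring: C4-C9 and C3-O1 form, and each of C4-C3 and C9-O1 drops to a single bond.

The step drawn here, read from left to right, is a [2+2] cycloaddition of two ketenes to a 4-alkylidene beta-lactone (the diketene type).

What should one expect from these structures alone? The forecaster pictured C4 attacking C9 and C3-O1 closing later. It reasoned that C4, with one methyl group, would stay accessible. The forecaster argued that the ethyl and methyl groups of the second ketene would raise the barrier above that of an unsubstituted ketene pair. The forecaster reasoned that the two new bonds would outweigh the cost of the four-membered ring. The forecaster concluded that the step would release energy.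

What must be fixed before any number means anything? The convention comes first: barriers are counted from the separated molecules; unless something else is named they are given in electronic energy, in the gas phase, at ωB97M-V/def2-TZVP//B3LYP-D3(BJ)/def2-SVP. So how high is the saddle point? The calculation gives a barrier in electronic energy above the separated molecules at ωB97M-V/def2-TZVP//B3LYP-D3(BJ)/def2-SVP in the gas phase that comes to 20.1 kcal/mol. The blind forecast of 25.0 kcal/mol for the barrier in electronic energy above the separated molecules at ωB97M-V/def2-TZVP//B3LYP-D3(BJ)/def2-SVP in the gas phase was 4.9 kcal/mol too high.

Does that figure survive a change in the kind of energy? The first correction brings a barrier in electronic energy with zero-point energy above the separated molecules at ωB97M-V/def2-TZVP//B3LYP-D3(BJ)/def2-SVP in the gas phase that comes to 21.6 kcal/mol. Next comes a barrier in enthalpy above the separated molecules at ωB97M-V/def2-TZVP//B3LYP-D3(BJ)/def2-SVP in the gas phase that comes to 20.6 kcal/mol. The step to free energy reaches a barrier in free energy (harmonic, 1 atm) above the separated molecules at ωB97M-V/def2-TZVP//B3LYP-D3(BJ)/def2-SVP in the gas phase that comes to 34.4 kcal/mol. The treatment of low modes after Grimme gives each vibration an entropy between that of a harmonic oscillator and that of a free rotor, closer to the rotor the softer the vibration, while zero-point energy and enthalpy stay harmonic. That treatment brings a barrier in free energy (low modes after Grimme, 1 atm) above the separated molecules at ωB97M-V/def2-TZVP//B3LYP-D3(BJ)/def2-SVP in the gas phase that comes to 35.0 kcal/mol. The other standard state supplies a barrier in free energy (harmonic, 1 M) above the separated molecules at ωB97M-V/def2-TZVP//B3LYP-D3(BJ)/def2-SVP in the gas phase that comes to 32.5 kcal/mol and a barrier in free energy (low modes after Grimme, 1 M) above the separated molecules at ωB97M-V/def2-TZVP//B3LYP-D3(BJ)/def2-SVP in the gas phase that comes to 33.1 kcal/mol.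

And does the figure depend on the method? On the geometries optimised at B3LYP-D3(BJ)/def2-SVP, the saddle point's and those of the minima on both sides, the barrier in electronic energy above the separated molecules in the gas phase comes to 17.4 kcal/mol at B3LYP-D3(BJ)/def2-SVP, 20.6 kcal/mol at M06-2X/6-311+G(d,p), 15.8 kcal/mol at PBE0-D3(BJ)/def2-TZVP and 20.1 kcal/mol at ωB97M-V/def2-TZVP. Against the geometry's own level, going from B3LYP-D3(BJ)/def2-SVP to M06-2X/6-311+G(d,p)//B3LYP-D3(BJ)/def2-SVP, in electronic energy in the gas phase, raises the barrier, counted from the separated molecules, by 3.1 kcal/mol. In the same comparison, going from B3LYP-D3(BJ)/def2-SVP to PBE0-D3(BJ)/def2-TZVP//B3LYP-D3(BJ)/def2-SVP, in electronic energy in the gas phase, lowers the barrier, counted from the separated molecules, by 1.6 kcal/mol.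

That leaves the other end of the step: where does the product lie against the starting molecules? The calculation arrives at a -34.6 kcal/mol reaction energy in electronic energy between the separate, relaxed molecules of the two sides at ωB97M-V/def2-TZVP//B3LYP-D3(BJ)/def2-SVP in the gas phase. The blind forecast of -30.0 kcal/mol for the reaction energy in electronic energy between the separate, relaxed molecules of the two sides at ωB97M-V/def2-TZVP//B3LYP-D3(BJ)/def2-SVP in the gas phase was 4.6 kcal/mol too high.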